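Here is today's step, with the reacting atoms labelled: `Clc1cccc([C:1]2=[CH:9][CH2:5][S:4][CH:7]=[CH:8]2)c1>>Clc1cccc(/[C:1]([CH:9]=[CH2:5])=[CH:8]/[CH:7]=[S:4])c1`. What did the forecaster think at first sight of these two structures? The forecaster reasoned that the energy balance between the two sides would decide the character of the transition state. We will come back to that thought once you have the atoms in hand.

The step drawn here, read from left to right, is a six-electron ring opening of a 2H-thiopyran, in which the bond from sulfur to the saturated ring carbon breaks, to an open-chain thiocarbonyl compound with a cis middle double bond.

Read the left-hand structure with me. It is a six-membered ring with one sulfur atom in it. Sulfur is S4, bonded to the saturated carbon C5 on one side and to C7 on the other. C7 carries a double bond to C8, C1 carries a double bond to C9, and C1 also bears the chlorophenyl group. What changes on the way to the right-hand structure? S4-C5 breaks, so the ring opens. C5-C9 rises to a double bond, and that gives a vinyl end. S4-C7 rises to a double bond as well, and that gives the thiocarbonyl end. C1-C8 rises to a double bond, while C9-C1 and C8-C7 each drop to a single bond.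

Now back to the balance. The forecaster pictured the reactant as holding a strong carbon-sulfur single bond and two carbon-carbon double bonds in a conjugated diene. The forecaster reasoned that the open chain would trade one of these for a carbon-sulfur double bond, and it judged that bond weak because of poor overlap between sulfur and carbon. Would the ring give anything else away? The forecaster argued that the cyclic stabilization would be lost as well. The forecaster concluded that the opening would be uphill.

What should that do to the transition state? The forecaster inferred that the saddle point would resemble the open chain, with S4-C5 largely broken and the double bonds largely shifted. The forecaster expected a late transition state. And the length of S4-C5? The forecaster reasoned that a long, soft carbon-sulfur bond would give a wider separation at the saddle point than a carbon-oxygen analog, and it guessed a value for that distance. And the barrier? The forecaster reasoned that the uphill balance would add to the cost of reorganizing the pi system, and it guessed a value for that as well.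

So you have the reasoning in front of you. Now open the calculation, and start at the bond that breaks. The computed path runs from S4-C5 at 1.84 Å at the reactant end of the path to S4-C5 at 2.62 Å at the transition state. The forecast of 2.40 Å for S4-C5 proved 0.22 Å too short.

Next come the electrons. By bond order is meant the Wiberg bond order in the IAO basis, by charge the IAO charge, at B3LYP-D3(BJ)/def2-SVP. What happens at the two ends of the breaking bond? Sulfur comes as S4 with a charge of 0.19 e at the reactant end of the path and then S4 with a charge of -0.03 e at the transition state. Its partner comes as C5 with a charge of -0.31 e at the reactant end of the path and then C5 with a charge of -0.21 e at the transition state.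

Where does each bond stand at the saddle? The breaking bond shows S4-C5 with a bond order of 0.29, and S4-C5 stands at 77% of its change in bond order. Of the bonds drawn double on the right, you read S4-C7 with a bond order of 1.60, C5-C9 with a bond order of 1.61 and C1-C8 with a bond order of 1.42. Of the two drawn single on the right, you read C9-C1 with a bond order of 1.25 and C8-C7 with a bond order of 1.34. Along the path the bonds change in one stage. As for its place on the path, the blind forecast that the transition state would be late holds: this is a late transition state.

That leaves the energies. The setting, unless another is named: electronic energy, ωB97X-D/def2-TZVP//B3LYP-D3(BJ)/def2-SVP, the gas phase, with a barrier measured from the reactant at its lowest located minimum. What separates the two ends of the step? The calculation has an 18.6 kcal/mol reaction energy between the reactant and the product, each at its lowest located minimum, in electronic energy at ωB97X-D/def2-TZVP//B3LYP-D3(BJ)/def2-SVP in the gas phase.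

Does a surrounding medium shift the climb? Going from the gas phase to the SMD (solvation model based on density) continuum model of acetonitrile at B3LYP-D3(BJ)/def2-SVP, in electronic energy, moves the barrier, counted from the reactant at its lowest located minimum, by 0.1 kcal/mol: the two values count as about the same. Going from the gas phase to the SMD (solvation model based on density) continuum model of toluene at B3LYP-D3(BJ)/def2-SVP, in electronic energy, moves the barrier, counted from the reactant at its lowest located minimum, by 0.0 kcal/mol: the two values count as about the same.

And how high is the barrier itself, method by method? With the saddle point and the minima on both sides kept as optimised at B3LYP-D3(BJ)/def2-SVP, the barrier in electronic energy above the reactant at its lowest located minimum in the gas phase comes to 22.9 kcal/mol at B3LYP-D3(BJ)/def2-SVP, 28.6 kcal/mol at PBE0-D3(BJ)/def2-TZVP, 31.0 kcal/mol at ωB97M-V/def2-TZVP, 29.2 kcal/mol at ωB97X-D/def2-SVP and 30.2 kcal/mol at ωB97X-D/def2-TZVP. The blind forecast of 33.0 kcal/mol for the barrier in electronic energy above the reactant at its lowest located minimum at ωB97X-D/def2-TZVP//B3LYP-D3(BJ)/def2-SVP in the gas phase proved 2.8 kcal/mol too high.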